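For the step `CC[C:8]1=[CH:3][CH2:7][N:9]=[N:1][C@@H:2]1C>>CC/[C:8]([CH:3]=[CH2:7])=[CH:2]\C.[N:9]#[N:1]`, how high is the barrier, where on the path does the transition state lie, and in what sequence do the two carbon-nitrogen bonds change?

A methyl group and one hydrogen sit on C2, and the neighbouring C8 carries an ethyl group. C7 is an unsubstituted methylene, and its neighbour C3 carries one hydrogen. The ring has six members. Going round it, C8 is double-bonded to C3, C3 is joined to C7, C7 to N9, N9 is double-bonded to N1, N1 to C2, and C2 is joined back to C8.

The drawing shows which bonds must change. C7-N9 breaks and C2-N1 breaks. The two nitrogen atoms leave as `[N:9]#[N:1]`, and N1-N9 rises to a triple bond. C7-C3 rises to a double bond, C8-C2 rises to a double bond, and C3-C8 drops to a single bond. The carbon skeleton that remains is the diene `[CH2:7]=[CH:3]/[C:8](=[CH:2]/C)CC`, with the ethyl group still on C8, the methyl group still on C2 and C7 as a terminal methylene. The step drawn here, read from left to right, is a retro-Diels-Alder loss of dinitrogen from a 3,6-dihydropyridazine to a diene.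

The forecaster reasoned that the new nitrogen-nitrogen triple bond should make the step strongly downhill. A step that downhill should have a transition state resembling the reactant, so one would expect it to be early. The forecaster thought that six electrons moving in a cycle should keep the bond changes within one concerted event. The forecaster reasoned that the two breaking bonds were not equivalent. The forecaster judged that C2 should stabilise its developing allylic character better than C7, because C2 has the extra methyl group. It concluded that C2-N1 should lengthen ahead of C7-N9. The forecaster argued that one methyl group would be too small an asymmetry to force a second stage, and it expected a single-stage path with no discrete intermediate. The forecaster reasoned that breaking two carbon-nitrogen bonds should cost real energy, and it thought that the allylic weakening of both bonds and the pull of the downhill step should keep that cost in check.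

Now to the calculation, which follows the atoms from the ring to the two fragments. Barriers are counted from the minimum at the reactant end of the path; unless something else is named they are given in electronic energy, in the gas phase, at B3LYP-D3(BJ)/def2-SVP. Bond orders are Wiberg bond orders in the IAO basis and charges are IAO charges. The bonds to read at each point of the path are C7-N9 and C2-N1. 25% into the stretch of the path in which the bonds change, the electronic energy at B3LYP-D3(BJ)/def2-SVP in the gas phase stands at 8.6 kcal/mol above the minimum at the reactant end of the path; C7-N9 is 1.79 Å long (bond order 0.63), C2-N1 is 1.84 Å long (0.59).

How high is the top of the climb? The calculation gives a barrier of 8.5 kcal/mol in electronic energy above the minimum at the reactant end of the path at B3LYP-D3(BJ)/def2-SVP in the gas phase. Beside it stands a barrier of 11.8 kcal/mol in electronic energy above the minimum at the reactant end of the path at ωB97M-V/def2-TZVP//B3LYP-D3(BJ)/def2-SVP in the gas phase. For the size of the barrier, the blind forecast of 32.0 kcal/mol for the barrier in electronic energy above the minimum at the reactant end of the path at B3LYP-D3(BJ)/def2-SVP in the gas phase lies 23.5 kcal/mol over the calculated value.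

Where on the path does the top lie? The transition state comes at 26% of the stretch of the path in which the bonds change. On its position, the blind forecast that the transition state would be early holds: judged by how far the bond changes have come, the transition state is early. How do the two bonds to nitrogen compare there? C2-N1 and C7-N9 are about equally far along at the transition state.

The middle of the stretch is the next place to read the same two bonds. 50% into the stretch of the path in which the bonds change, the electronic energy at B3LYP-D3(BJ)/def2-SVP in the gas phase stands at 0.4 kcal/mol below the minimum at the reactant end of the path; C7-N9 is 2.07 Å long (bond order 0.27), C2-N1 is 2.08 Å long (0.25). Where does each of the two reach the midpoint of its change? C2-N1 reaches half of its change at 33% of the stretch of the path in which the bonds change, and C7-N9 reaches half of its change at 35% of that stretch. On the sequence of the two bonds, the blind forecast that C2-N1 would change before C7-N9 along the path does not hold: along the path C2-N1 and C7-N9 change together. As for the overall shape of the path, the forecast that the path would run in one stage holds: along the path the bonds change in one stage.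

One point further along, the same pair can be read once more. 98% into the stretch of the path in which the bonds change, the electronic energy at B3LYP-D3(BJ)/def2-SVP in the gas phase stands at 21.8 kcal/mol below the minimum at the reactant end of the path; C7-N9 is 2.56 Å long (bond order 0.05), C2-N1 is 2.49 Å long (0.06). At 98% of that stretch the path is not yet at its end: the energy there lies 9.9 kcal/mol above the minimum at the product end of the path. The whole step has a reaction energy in electronic energy between the minima at the two ends of the path at B3LYP-D3(BJ)/def2-SVP in the gas phase that comes to -31.7 kcal/mol.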